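Start with the bonds you have to make and break, and read them off the reaction as drawn: `N[CH2:10][CH2:7][OH:3].CC(C)[C:9](=[O:4])[NH2:5]>>[O:3]=[CH2:7].CC(C)[C:9]([OH:4])([NH2:5])[CH2:10]N`. The bonds that change in this step: a carbon-carbon bond forms, a hydrogen-oxygen bond forms, a carbon-carbon bond breaks, a hydrogen-oxygen bond breaks, a carbon-oxygen single bond becomes a double bond and a carbon-oxygen double bond becomes a single bond; the members of its class, steps that start from two molecules, drawn from a public data set and recomputed here, share this pattern. Of a structure only the changing bonds, and which of them have an atom in common, decide on membership; 10 non-hydrogen atoms is the largest member's size.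

Now put atom labels on that list. Which molecules meet here? One is ethanolamine, `N[CH2:10][CH2:7][OH:3]`, a chain of two carbons with a primary amino group on C10 and the hydroxyl group O3-H3 on C7. Its partner is isobutyramide, `CC(C)[C:9]([NH2:5])=[O:4]`: C9 is the carbonyl carbon, with O4 double-bonded to it, the amide nitrogen N5 attached to it, and an isopropyl group as its third substituent. What do you have to make? C9-C10 forms, joining the amino-bearing carbon of ethanolamine to the carbonyl carbon, and O4-H3 forms, placing the hydroxyl hydrogen on the carbonyl oxygen. What do you have to break? C7-C10 breaks, and that is the bond between the two carbons of the chain; O3-H3 breaks as well, and O3 loses its hydrogen. Two bonds also change order as drawn: C7-O3 rises to a double bond and C9-O4 drops to a single bond. Where do these changes meet? At the saddle point, six of the named atoms, C9, C10, C7, O3, H3 and O4, form a ring, and N5 lies outside it. What comes out? C7 and O3 depart as formaldehyde, `[CH2:7]=[O:3]`. In the other product, `CC(C)[C:9]([NH2:5])([OH:4])[CH2:10]N`, C9 is a saturated carbon that bears the isopropyl group, the hydroxyl group O4-H3, the amino nitrogen N5 and C10 with its amino group.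

On geometries from B3LYP-D3(BJ)/def2-SVP throughout: electronic energies in the gas phase, with barriers from the separated molecules. The barrier of this step: 78.7 kcal/mol at M06-2X/def2-TZVP; 80.5 kcal/mol at ωB97M-V/def2-TZVP; the move, +1.8 kcal/mol. Among the 119 steps of its class computed alike the median move is +1.4 kcal/mol; between -0.2 kcal/mol and +2.2 kcal/mol lie eight of ten: this step lies inside that span. A median move of +1.4 kcal/mol is less than the scatter around it: the allowance counts for more than the median; for a next step of this class computed alike, add the class's median to its barrier at M06-2X/def2-TZVP and allow 1.6 kcal/mol either way for the barrier at ωB97M-V/def2-TZVP: the sum lay that near in eight of ten or more of the steps counted. Taken as it is, this step's barrier at M06-2X/def2-TZVP misses the one at ωB97M-V/def2-TZVP by 1.8 kcal/mol; with the median added it reads 80.1 kcal/mol and misses by 0.4 kcal/mol: within the allowance. This step belongs to the 119 steps counted.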